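`[H]/N=[CH:7]\[C:5](N)=[C:1](\N)[N:9](N)N`

Bonds to make and break, by label: N9-C7, C5-C7 and N9-C1, all in `[H]/N=[CH:7]\[C:5](N)=[C:1](\N)[N:9](N)N>>N[C:5]#[C:1]N.[H]/N=[CH:7]\[N:9](N)N`. What changes in this step is this: a carbon-nitrogen bond forms, a carbon-carbon bond breaks, a carbon-nitrogen bond breaks and a carbon-carbon double bond becomes a triple bond; the class of this step holds steps that start from one molecule, taken from a public data set and computed anew, that share one pattern of such changes with it. Membership goes by the changing bonds and by which of them share an atom, not by what else the molecule bears; the largest member has 10 non-hydrogen atoms.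

Reading the reactant for later me: it's a single open-chain molecule with no ring and no formal charge, built on the carbon-carbon double bond C1-C5. C5 carries an amino group and C7. C7 is an imine carbon: one hydrogen, plus a double bond to a nitrogen that has its own hydrogen. C1 carries an amino group and N9. N9 has no hydrogen of its own; its two remaining bonds go to two amino groups. N9-C7 forms, the new bond between that nitrogen and the imine carbon. C5-C7 breaks, N9-C1 breaks, and C1-C5 rises to a triple bond. At the transition state the reacting atoms N9, C7, C5 and C1 make a ring of four atoms. Two molecules come out. One is an alkyne whose triple-bonded carbons C1 and C5 each bear one amino group and nothing else. The other is an open-chain imine in which C7 bears N9 where it used to bear C5.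

Both barriers are electronic energies in the gas phase, counted from the minimum at the reactant end of the path, on geometries from B3LYP-D3(BJ)/def2-SVP. At B3LYP-D3(BJ)/def2-SVP this step's barrier is 82.1 kcal/mol, at ωB97M-V/def2-TZVP 82.0 kcal/mol: a move by -0.1 kcal/mol. Among the 56 steps of its class computed alike the median move is +0.5 kcal/mol; between -3.4 kcal/mol and +5.5 kcal/mol lie eight of ten: this step lies inside that span. In the median the class hardly moves, by +0.5 kcal/mol: what matters is the allowance; for a next step of this class computed alike, add the class's median to its barrier at B3LYP-D3(BJ)/def2-SVP and allow 5.0 kcal/mol either way for the barrier at ωB97M-V/def2-TZVP: of the steps counted, eight of ten or more bear that out. On this step itself the barrier at B3LYP-D3(BJ)/def2-SVP lies 0.1 kcal/mol from the one at ωB97M-V/def2-TZVP; the median added brings it to 82.6 kcal/mol, 0.6 kcal/mol away: within the allowance; here the barrier at B3LYP-D3(BJ)/def2-SVP taken as it is lies nearer than the sum. This step is one of the 56 steps counted.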